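`CCC(=O)[C:2]1=[C:7](OC)[CH2:9][O:4][C:3](=O)[CH2:5]1`

The bonds to watch are C5-C3 and C9-O4, both in the ring of this reaction: `CCC(=O)[C:2]1=[C:7](OC)[CH2:9][O:4][C:3](=O)[CH2:5]1>>CCC(=O)[C:2]([C:7](OC)=[CH2:9])=[CH2:5].O=[C:3]=[O:4]`. C5-C3 breaks and C9-O4 breaks. C5-C2 rises to a double bond, C7-C9 rises to a double bond and O4-C3 rises to a double bond, while C2-C7 drops to a single bond. The starting material `CCC(=O)[C:2]1=[C:7](OC)[CH2:9][O:4][C:3](=O)[CH2:5]1` is a six-membered ring with one oxygen in it. The ketone side chain stands on C2 and the methoxy group on C7. The pieces that come away are the diene `C=C(OC)C(=C)C(=O)CC` and carbon dioxide, `O=C=O`. As drawn, from left to right, this step is a retro-hetero-Diels-Alder loss of carbon dioxide from a 3,6-dihydro-2-pyranone to a diene.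

How high is the saddle point on the way there? And when a chemist quotes "the barrier", which number is meant? Does it stay put when the kind of energy, the method or the surroundings change?

Energies are given in electronic energy at ωB97M-V/def2-TZVP//B3LYP-D3(BJ)/def2-SVP in the gas phase, unless something else is named, and a barrier is counted from the reactant at its lowest located minimum. For this step the calculation finds a barrier in electronic energy above the reactant at its lowest located minimum at ωB97M-V/def2-TZVP//B3LYP-D3(BJ)/def2-SVP in the gas phase that comes to 52.2 kcal/mol.

That is the bare starting figure, and the corrections can now be taken one at a time. Adding the vibrational ground state gives a barrier in electronic energy with zero-point energy above the reactant at its lowest located minimum at ωB97M-V/def2-TZVP//B3LYP-D3(BJ)/def2-SVP in the gas phase that comes to 49.6 kcal/mol. Next in line is a barrier in enthalpy above the reactant at its lowest located minimum at ωB97M-V/def2-TZVP//B3LYP-D3(BJ)/def2-SVP in the gas phase that comes to 49.6 kcal/mol. The harmonic treatment yields a barrier in free energy (harmonic, 1 atm) above the reactant at its lowest located minimum at ωB97M-V/def2-TZVP//B3LYP-D3(BJ)/def2-SVP in the gas phase that comes to 49.7 kcal/mol. Handling the low modes separately brings a barrier in free energy (low modes after Grimme, 1 atm) above the reactant at its lowest located minimum at ωB97M-V/def2-TZVP//B3LYP-D3(BJ)/def2-SVP in the gas phase that comes to 49.6 kcal/mol. With the standard state changed as well, the calculation arrives at a barrier in free energy (low modes after Grimme, 1 M) above the reactant at its lowest located minimum at ωB97M-V/def2-TZVP//B3LYP-D3(BJ)/def2-SVP in the gas phase that comes to 49.6 kcal/mol. The same correction can also be read on the method that optimised the structures. Going from electronic energy to free energy (low modes after Grimme, 1 M) at B3LYP-D3(BJ)/def2-SVP in the gas phase lowers the barrier, counted from the reactant at its lowest located minimum, by 2.6 kcal/mol.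

Now leave the structures alone and change the method. Keeping the structures of the saddle point and of the minima on both sides as B3LYP-D3(BJ)/def2-SVP gave them, the barrier in electronic energy above the reactant at its lowest located minimum in the gas phase is 45.7 kcal/mol at B3LYP-D3(BJ)/def2-SVP, 45.4 kcal/mol at B3LYP/6-31G(d), 51.3 kcal/mol at ωB97X-D/def2-TZVP and 52.2 kcal/mol at ωB97M-V/def2-TZVP. Each of the other methods can then be set against the one behind the geometries. Set against B3LYP-D3(BJ)/def2-SVP, ωB97X-D/def2-TZVP//B3LYP-D3(BJ)/def2-SVP raises the barrier, counted from the reactant at its lowest located minimum, by 5.5 kcal/mol, both in electronic energy in the gas phase. Set against B3LYP-D3(BJ)/def2-SVP, B3LYP/6-31G(d)//B3LYP-D3(BJ)/def2-SVP moves the barrier, counted from the reactant at its lowest located minimum, by 0.4 kcal/mol, which counts as about the same, both in electronic energy in the gas phase.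

What remains is the surrounding medium, taken with two continuum models for each of two solvents. Going from the gas phase to a conductor-like polarizable continuum model of acetonitrile at B3LYP-D3(BJ)/def2-SVP, in electronic energy, lowers the barrier, counted from the reactant at its lowest located minimum, by 1.1 kcal/mol. Going from the gas phase to the SMD (solvation model based on density) continuum model of acetonitrile at B3LYP-D3(BJ)/def2-SVP, in electronic energy, moves the barrier, counted from the reactant at its lowest located minimum, by 0.6 kcal/mol, which counts as about the same. The other solvent comes next. Going from the gas phase to a conductor-like polarizable continuum model of toluene at B3LYP-D3(BJ)/def2-SVP, in electronic energy, moves the barrier, counted from the reactant at its lowest located minimum, by 0.4 kcal/mol, which counts as about the same. Going from the gas phase to the SMD (solvation model based on density) continuum model of toluene at B3LYP-D3(BJ)/def2-SVP, in electronic energy, moves the barrier, counted from the reactant at its lowest located minimum, by 0.0 kcal/mol, which counts as about the same.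

That leaves the far side of the saddle point, where the diene and carbon dioxide stand apart. The step shows a reaction energy in electronic energy between the minima at the two ends of the path at B3LYP-D3(BJ)/def2-SVP in the gas phase that comes to -3.2 kcal/mol. It also shows a reaction energy in electronic energy between the minima at the two ends of the path at ωB97M-V/def2-TZVP//B3LYP-D3(BJ)/def2-SVP in the gas phase that comes to -4.1 kcal/mol.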